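`C=C[C:9]#[N+:5][O-:1].COC[C:3]#[N:7]`

Two molecules face each other in this case. In the first, C9 carries a vinyl group and is triple-bonded to N5, which has the formal positive charge; N5 in turn holds O1, which has the formal negative charge. In the second, C3 carries a methoxymethyl group and is triple-bonded to N7, a terminal nitrogen with no other substituent. The step as drawn is `C=C[C:9]#[N+:5][O-:1].COC[C:3]#[N:7]>>C=C[c:9]1[n:5][o:1][c:3](COC)[n:7]1`. The step drawn here, read from left to right, is a 1,3-dipolar cycloaddition of a nitrile oxide to a nitrile. C9-N7 and O1-C3 are the two new bonds. Each joins an end of the three-atom unit C9, N5, O1 to an end of the two-atom unit C3, N7. The drawn product has a five-membered ring made up of C9, N5, O1, C3 and N7, with the vinyl group on C9 and the methoxymethyl group on C3.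

How high is the barrier to this ring closure? What does the number become when the kind of energy changes, and what becomes of it when the count starts from another point on the path?

Energies are given in electronic energy at ωB97M-V/def2-TZVP//B3LYP-D3(BJ)/def2-SVP in the gas phase, unless something else is named, and a barrier is counted from the separated molecules. For the saddle point of this step, the calculation finds a barrier in electronic energy above the separated molecules at ωB97M-V/def2-TZVP//B3LYP-D3(BJ)/def2-SVP in the gas phase that comes to 10.6 kcal/mol. Zero-point energy is the first term to enter, and with it the computed value is a barrier in electronic energy with zero-point energy above the separated molecules at ωB97M-V/def2-TZVP//B3LYP-D3(BJ)/def2-SVP in the gas phase that comes to 11.5 kcal/mol. The enthalpy comes next, with a barrier in enthalpy above the separated molecules at ωB97M-V/def2-TZVP//B3LYP-D3(BJ)/def2-SVP in the gas phase that comes to 10.9 kcal/mol.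

The free energy of activation is the difference in Gibbs free energy between the transition state and the starting state, and it is the quantity that enters the rate expression of transition-state theory. The harmonic treatment yields a barrier in free energy (harmonic, 1 atm) above the separated molecules at ωB97M-V/def2-TZVP//B3LYP-D3(BJ)/def2-SVP in the gas phase that comes to 23.8 kcal/mol. Going from electronic energy to free energy (harmonic, 1 atm) at B3LYP-D3(BJ)/def2-SVP in the gas phase raises the barrier, counted from the separated molecules, by 13.2 kcal/mol. The treatment of the low modes is the next choice, and it yields a barrier in free energy (low modes after Grimme, 1 atm) above the separated molecules at ωB97M-V/def2-TZVP//B3LYP-D3(BJ)/def2-SVP in the gas phase that comes to 24.3 kcal/mol. The standard state is the remaining choice, and for it the calculation has a barrier in free energy (harmonic, 1 M) above the separated molecules at ωB97M-V/def2-TZVP//B3LYP-D3(BJ)/def2-SVP in the gas phase that comes to 21.9 kcal/mol and a barrier in free energy (low modes after Grimme, 1 M) above the separated molecules at ωB97M-V/def2-TZVP//B3LYP-D3(BJ)/def2-SVP in the gas phase that comes to 22.4 kcal/mol.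

From where is the barrier counted? The two partners also form a complex at the reactant end of the path, and this minimum serves as a second zero. On this zero the same saddle point has a barrier in electronic energy above the complex of the two partners at ωB97M-V/def2-TZVP//B3LYP-D3(BJ)/def2-SVP in the gas phase that comes to 18.1 kcal/mol. The free-energy entries on this zero include a barrier in free energy (harmonic, 1 atm) above the complex of the two partners at ωB97M-V/def2-TZVP//B3LYP-D3(BJ)/def2-SVP in the gas phase that comes to 20.6 kcal/mol and a barrier in free energy (low modes after Grimme, 1 atm) above the complex of the two partners at ωB97M-V/def2-TZVP//B3LYP-D3(BJ)/def2-SVP in the gas phase that comes to 19.6 kcal/mol.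

How far apart do the two zeros lie? Counted from the complex of the two partners the barrier in electronic energy at B3LYP-D3(BJ)/def2-SVP in the gas phase is 9.1 kcal/mol higher than counted from the separated molecules. One caution: in a basis of this size each partner borrows the other's basis functions once the two are close, which lowers the complex and the transition state by a few kcal/mol against the separated molecules (basis-set superposition).

Where does the step lead? The path ends at the five-membered ring. The step has a -46.1 kcal/mol reaction energy in electronic energy between the minima at the two ends of the path at B3LYP-D3(BJ)/def2-SVP in the gas phase. The step has a -52.3 kcal/mol reaction energy in electronic energy between the minima at the two ends of the path at ωB97M-V/def2-TZVP//B3LYP-D3(BJ)/def2-SVP in the gas phase.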